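In `COC(=O)[C:7]1=[C:2](c2ccc(C#N)cc2)[N:10](C)[C:1](=[O:9])[C:5]1=[O:8]>>COC(=O)[C:7](/[C:2](c1ccc(C#N)cc1)=[N:10]/C)=[C:5]=[O:8].[C-:1]#[O+:9]`, two bonds have to break, N10-C1 and C1-C5, and no bond forms. One molecule goes in and two come out.

As drawn, from left to right, this step is a loss of carbon monoxide from a pyrrole-2,3-dione to an imidoylketene.

The reactant `COC(=O)[C:7]1=[C:2](c2ccc(C#N)cc2)[N:10](C)[C:1](=[O:9])[C:5]1=[O:8]` is a five-membered ring of C1, C5, C7, C2 and N10. N10 carries a methyl group and is bonded to C1 and C2. C1 bears O9 as a carbonyl and stands between N10 and C5. C5 bears O8 as a second carbonyl, so the two carbonyl carbons C1 and C5 are neighbours in the ring. C7 and C2 are joined by the one carbon-carbon double bond of the ring. C7 carries the methyl ester group, and C2 carries a phenyl ring with a cyano group in the para position.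

Both breaking bonds sit at C1, so C1 leaves with O9 and the five-membered ring opens. The small product is `[C-:1]#[O+:9]`, drawn with a triple bond between C1 and O9, a formal minus charge on C1 and a formal plus charge on O9. The other product is the open chain `C/[N:10]=[C:2](/[C:7](=[C:5]=[O:8])C(=O)OC)c1ccc(C#N)cc1`. N10-C2 rises to a double bond, which makes an imine carbon of C2, still bearing the aryl ring, and leaves the methyl group on N10. C7-C2 drops to a single bond. C5-C7 rises to a double bond, so C5 now stands doubly bonded to both C7 and O8, the ketene unit, with the ester group on C7. As drawn, the ester group and the cyano group are untouched.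

Both barriers are electronic energies in the gas phase, counted from the reactant at its lowest located minimum, on geometries from B3LYP-D3(BJ)/def2-SVP. This step's barrier is 41.8 kcal/mol at M06-2X/def2-TZVP and 41.8 kcal/mol at ωB97M-V/def2-TZVP: it moves by 0.0 kcal/mol. Among the 84 steps of its class computed alike the median move is +0.1 kcal/mol; between -0.3 kcal/mol and +0.5 kcal/mol lie eight of ten: this step lies inside that span. Between M06-2X/def2-TZVP and ωB97M-V/def2-TZVP the class's median move is small, +0.1 kcal/mol: on a next step of this class computed alike it is the allowance that counts: 0.4 kcal/mol around the barrier at M06-2X/def2-TZVP with the median added, as in eight of ten or more of these steps. On this step itself 41.8 kcal/mol with the median added gives 41.9 kcal/mol, 0.1 kcal/mol from the 41.8 kcal/mol at ωB97M-V/def2-TZVP: within that allowance.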